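Two bonds to make, read off `CC(=O)[C:6]#[N+:3][N-:2]C.CN(C)C(=O)[C:4]#[N:7]>>CC(=O)[c:6]1[n:3][n:2](C)[c:4](C(=O)N(C)C)[n:7]1`: C6-N7 forms from the carbon end of the nitrile imine to the cyano nitrogen of the carbamoyl cyanide, and N2-C4 forms from the nitrogen end of the nitrile imine to the cyano carbon. No bond breaks outright. The triple bonds C6-N3 and N7-C4 stay on as ring bonds.

The nitrile imine is a three-atom chain, C6, N3 and N2, drawn with a triple bond from C6 to N3, a positive charge on N3 and a negative charge on N2. An acetyl group stands on C6 and a methyl group on N2. The carbamoyl cyanide is a cyano group, C4 joined to N7, with a dimethylamide group attached to C4 through its carbonyl carbon. N7 carries nothing else.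

The product holds a new five-membered ring of three nitrogens and two carbons. The drawn charges on N3 and N2 are gone, and C6 and C4 each now stand between two ring nitrogens.

55 reactions that we have computed ourselves make up a card (a summary in numbers, counted over reactions of one class) of this reaction's class: each is, as drawn, a 1,3-dipolar cycloaddition of a nitrile imine to a nitrile; all of them pair a nitrile imine with a nitrile whose cyano group stands on a saturated carbon or an aromatic ring, a cyanoformate ester, a carbamoyl cyanide, a sulfonyl cyanide, or an N,N-disubstituted cyanamide. All energies here are electronic, at ωB97M-V/def2-TZVP//B3LYP-D3(BJ)/def2-SVP in the gas phase, and a barrier is measured from the separated molecules. With 5.7 kcal/mol as their median, eight of ten of the card's barriers fall between 2.1 kcal/mol and 8.5 kcal/mol. Tried on its own members, each left out in turn, the median of the others misses the calculated barrier by 2.3 kcal/mol on the mean; 47% of these estimates lie within two kcal/mol. The other members' median gives this reaction 5.8 kcal/mol. For this reaction the calculation gives a barrier of 4.9 kcal/mol. This reaction's barrier falls inside the span of eight of ten of the card's barriers. The estimate missed by 0.9 kcal/mol, too high; that is smaller than the card's mean error of 2.3 kcal/mol. At the saddle point, C6-N7 measures 1.96 Å to 2.38 Å in eight of ten of the card's reactions, 2.11 Å by the card's estimate and 2.09 Å in the calculation; N2-C4 measures 2.14 Å to 2.70 Å in eight of ten of the card's reactions, 2.34 Å by the card's estimate and 2.34 Å in the calculation. Of the two forming bonds, estimate and calculation have the same one as the longer: N2-C4.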